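The question is which bonds change in the step `N#CC1CCC[C:9](=[O+:7][O-:1])[CH2:8]CC1>>N#C[C@H]1CCC/[C:9]([O:7][OH:1])=[CH:8]\CC1`, and what barrier that step has. H8-O1 has to be made and H8-C8 has to be broken. The step drawn here, read from left to right, is a 1,4-shift of a hydrogen from the syn alkyl group of a carbonyl oxide to its end oxygen. Hydrogen shifts across the eight-membered ring were not computed, so the 1,4-shift is not shown to be the fastest path of this carbonyl oxide. The reactant is a carbonyl oxide on an eight-membered carbon ring. C9 is a ring carbon double-bonded to O7; O7 carries the formal positive charge, and the terminal O1 carries the formal negative charge. C8 is the ring methylene next to C9 and bears H8 and one further hydrogen. The cyano group sits on a ring carbon that lies two methylene groups away from C8 and three methylene groups away from C9. H8 passes from C8 to O1: H8-C8 breaks and H8-O1 forms. In the same step, C8-C9 rises to a double bond and C9-O7 drops to a single bond. The product is a neutral hydroperoxide with a new ring double bond: C9 now bears the oxygen chain through O7, O1 bears the former H8, and C8 bears a single hydrogen. Both barriers count from the reactant at its lowest located minimum, at B3LYP-D3(BJ)/def2-SVP in the gas phase, with geometries and harmonic frequencies of that level; in this class one molecule passes through the saddle point. A barrier with zero-point energy is the electronic barrier plus the change in the energy that vibrations retain at absolute zero. On this step a correction of -2.6 kcal/mol links the electronic barrier, 14.4 kcal/mol, to the barrier with zero-point energy, 11.8 kcal/mol. -2.7 kcal/mol is the median correction over 63 of the class's steps, and -3.1 kcal/mol to -2.4 kcal/mol holds four in five of them; the step told here lies inside that range. For a further step of the class: its electronic barrier less 2.7 kcal/mol, margin 0.4 kcal/mol: enough in at least four of five counted steps. 14.4 kcal/mol less 2.7 kcal/mol leaves 11.7 kcal/mol; computed: 11.8 kcal/mol; the gap, 0.1 kcal/mol, lies inside the margin.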